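Let us put the drawing on the board: `C[C:5]1=[CH:1][C:3](=O)[C@@:7]1(C)C1OCCO1>>C/[C:5]([CH:1]=[C:3]=O)=[C:7](/C)C1OCCO1`. On the left we have a ring of four carbons. C3 carries the carbonyl oxygen, C1 carries one hydrogen and C5 carries a methyl group. C7 is joined to both C3 and C5, and it carries a methyl group and a five-membered ring with two oxygens, attached through the carbon between those oxygens. That oxygen-bearing ring stands on C7 on both sides of the arrow, and each methyl group stays on its carbon.

Now we read across the arrow. C3-C7 breaks, and the four-membered ring is gone. C3-C1 rises to a double bond, which leaves C3 doubly bonded to both C1 and its oxygen. C5-C7 rises to a double bond, and C1-C5 drops to a single bond.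

The step drawn here, read from left to right, is an electrocyclic ring opening of a cyclobutenone to a vinylketene.

We work from one set of geometries. The saddle point and the minima on both sides are optimised at B3LYP-D3(BJ)/def2-SVP, and every other level on our board is a single point on those geometries. How high is the saddle point? What does each of the other levels do to that number? And what lies between the ring and the open chain at each level?

Barriers are counted from the reactant at its lowest located minimum; unless something else is named they are given in electronic energy, in the gas phase, at B3LYP-D3(BJ)/def2-SVP.

Three other levels are on the board, and each shift is counted from the geometry's own level. We begin with the level on the smaller basis set that keeps the name of the geometry's functional: going from B3LYP-D3(BJ)/def2-SVP to B3LYP/6-31G(d)//B3LYP-D3(BJ)/def2-SVP, in electronic energy in the gas phase, raises the barrier, counted from the reactant at its lowest located minimum, by 1.1 kcal/mol (this shift includes the effect of dropping the dispersion correction). Next we stay on that basis set and write a different functional: going from B3LYP-D3(BJ)/def2-SVP to M06-2X/6-31G(d)//B3LYP-D3(BJ)/def2-SVP, in electronic energy in the gas phase, raises the barrier, counted from the reactant at its lowest located minimum, by 2.8 kcal/mol. Then we keep the second functional and exchange the basis set: going from B3LYP-D3(BJ)/def2-SVP to M06-2X/def2-TZVP//B3LYP-D3(BJ)/def2-SVP, in electronic energy in the gas phase, raises the barrier, counted from the reactant at its lowest located minimum, by 1.5 kcal/mol.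

Now for the heights themselves, beginning at the geometry's own level and keeping the same order: the barrier in electronic energy above the reactant at its lowest located minimum in the gas phase, always with the saddle point and the minima on both sides as optimised at B3LYP-D3(BJ)/def2-SVP, comes to 29.5 kcal/mol at B3LYP-D3(BJ)/def2-SVP, 30.6 kcal/mol at B3LYP/6-31G(d), 32.3 kcal/mol at M06-2X/6-31G(d) and 31.0 kcal/mol at M06-2X/def2-TZVP.

That leaves the other end of the step, the open chain `C/C(C=C=O)=C(/C)C1OCCO1` set against the ring `CC1=CC(=O)[C@@]1(C)C1OCCO1`. For this pair the calculation arrives at a reaction energy in electronic energy between the separate, relaxed molecules of the two sides at B3LYP-D3(BJ)/def2-SVP in the gas phase that comes to 5.8 kcal/mol. Next stands a reaction energy in electronic energy between the separate, relaxed molecules of the two sides at B3LYP/6-31G(d)//B3LYP-D3(BJ)/def2-SVP in the gas phase that comes to 6.2 kcal/mol. Then comes a reaction energy in electronic energy between the separate, relaxed molecules of the two sides at M06-2X/6-31G(d)//B3LYP-D3(BJ)/def2-SVP in the gas phase that comes to 6.8 kcal/mol. The final entry on the board is a reaction energy in electronic energy between the separate, relaxed molecules of the two sides at M06-2X/def2-TZVP//B3LYP-D3(BJ)/def2-SVP in the gas phase that comes to 3.9 kcal/mol.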